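I start with what the drawings give me. One molecule is `C=C/[CH:4]=[N+:6](/C)[CH2-:5]`. It has a vinyl group on C4, a methyl group on N6 and a methylene end at C5. N6 carries the positive charge and C5 the negative one. The other molecule is `CS[C:1]#[CH:3]`. It has a methylthio group on C1 and a hydrogen on C3.

Now the ends. C4 and C5 are the two carbon ends of the three-atom unit. C1 and C3 are the two ends of the triple bond. Each end of one unit must bond to an end of the other, and a ring of five atoms closes. There are two ways to pair them.

The substituted carbon C4 can meet the substituted carbon C1: `C=C/[CH:4]=[N+:6](/C)[CH2-:5].CS[C:1]#[CH:3]>>C=C[C@@H:4]1[N:6](C)[CH2:5][CH:3]=[C:1]1SC`. On this path C4-C1 forms and C5-C3 forms. The sulfur group ends up on the ring carbon next to C4, as `C=C[C@H]1C(SC)=CCN1C` shows.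

Or C4 can meet the unsubstituted carbon C3: `C=C/[CH:4]=[N+:6](/C)[CH2-:5].CS[C:1]#[CH:3]>>C=C[C@H:4]1[N:6](C)[CH2:5][C:1](SC)=[CH:3]1`. On this path C4-C3 forms and C5-C1 forms. The sulfur group now ends up on the ring carbon next to C5, in `C=C[C@@H]1C=C(SC)CN1C`.

Either way, C4-N6 drops to a single bond. The triple bond between C1 and C3 ends as a double bond.

So I have three questions. How far have the new bonds come at each transition state? What barrier does each path have? Can the two paths be told apart by those barriers?

I need one definition for the first question. By bond order is meant the Wiberg bond order in the IAO basis, at B3LYP-D3(BJ)/def2-SVP.

I take the substituted carbon at substituted carbon path now. Its reacting atoms form a ring of five atoms at the transition state. How do the two forming bonds compare in length? C4-C1 at the transition state of the substituted carbon at substituted carbon path, 2.73 Å, is longer than C5-C3, 2.37 Å. And how far have they come? The two forming bonds have made 16% of their change in bond order on average at the transition state of the substituted carbon at substituted carbon path.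

Now the other pairing, with the same ring of five reacting atoms. C4-C3 at the transition state of the substituted carbon at unsubstituted carbon path, 2.47 Å, and C5-C1, 2.46 Å, are about the same. The two forming bonds have made 19% of their change in bond order on average at the transition state of the substituted carbon at unsubstituted carbon path. Does one bond run ahead here? At the transition state of the substituted carbon at unsubstituted carbon path, C5-C1 and C4-C3 are about equally far along.

On to the energies. The setting, unless another is named: electronic energy, ωB97M-V/def2-TZVP//B3LYP-D3(BJ)/def2-SVP, the gas phase, with a barrier measured from the separated molecules. Both paths start from the same two molecules, and I can set their barriers side by side. The barrier in electronic energy above the separated molecules at ωB97M-V/def2-TZVP//B3LYP-D3(BJ)/def2-SVP in the gas phase on the substituted carbon at unsubstituted carbon path, -2.1 kcal/mol, and that on the substituted carbon at substituted carbon path, -1.9 kcal/mol, are about the same. How wide is the gap? The barrier in electronic energy above the separated molecules at ωB97M-V/def2-TZVP//B3LYP-D3(BJ)/def2-SVP in the gas phase of the substituted carbon at substituted carbon path and that of the substituted carbon at unsubstituted carbon path lie 0.2 kcal/mol apart, which counts as about the same. Can I name one path from these barriers? The substituted carbon at unsubstituted carbon path and the substituted carbon at substituted carbon path lie too close to name a winner.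

What separates the two transition states, then? I ask how evenly each one forms its two bonds. The synchronicity at the transition state of the substituted carbon at substituted carbon path, 0.69, is smaller than that at the transition state of the substituted carbon at unsubstituted carbon path, 0.99. Where on the path do they stand? The transition state is early in both paths.

The two ring products differ in where the sulfur group sits. What do they release? The reaction energy in electronic energy between the separate, relaxed molecules of the two sides at ωB97M-V/def2-TZVP//B3LYP-D3(BJ)/def2-SVP in the gas phase on the substituted carbon at unsubstituted carbon path, -84.7 kcal/mol, and that on the substituted carbon at substituted carbon path, -84.7 kcal/mol, are about the same.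

One pair of barriers remains. The barrier in electronic energy above the separated molecules at B3LYP-D3(BJ)/def2-SVP in the gas phase on the substituted carbon at unsubstituted carbon path, -4.0 kcal/mol, and that on the substituted carbon at substituted carbon path, -4.5 kcal/mol, are about the same.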